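The drawn structures: `CC1(C)C(=O)O[C@@H](/C(=C/COC(=O)C)C)[C@H](C)[C@@H]1[OH:1].C[C:3](=O)[n+:8]1cn(C)cc1.CC(C)C(=O)[O-:7]>>C[C:3]([O:1][C@H]1[C@H]([C@@H](OC(C1(C)C)=O)/C(C)=C/COC(=O)C)C)=O.O=C(C(C)C)[OH:7].c1c[n:8]cn1C`. The left side has three partners: the substrate, the acetyl methylimidazolium and the isobutyrate. The substrate has a six-membered ring holding an ester group, and one ring carbon bears a hydroxyl group. Its oxygen is O1, with H1 on it. In the acetyl methylimidazolium the acetyl carbon C3 is bonded to the ring nitrogen N8, which carries the positive charge as drawn. The isobutyrate carries its negative charge on O7. The right side shows O1 bonded to C3, the former H1 bonded to O7 and a neutral methylimidazole with N8 free of C3. So O1-C3 and H1-O7 form, and C3-N8 and O1-H1 break. The change drawn is an acyl transfer from an acyl imidazolium ion to an alcohol, with a carboxylate taking the proton.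

The forecaster had the structures, the changing bonds, the method and the questions, but no number. The forecaster pictured a tight ion pair in the gas phase with the carboxylate strongly bound to the hydroxyl group and close to the cationic ring. That minimum should raise the barrier because the carboxylate would have to keep its contact with the cation as the alcohol turned toward C3. Against that, the acetyl methylimidazolium should be a very strong electrophile with an excellent neutral leaving group. The forecaster reasoned that charge annihilation would make the step strongly downhill. The forecaster thought that the methyl-bearing carbons beside the hydroxyl carbon would make the approach to C3 a little harder. The forecaster inferred its barrier from these points.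

For the geometry, the forecaster reasoned that an alkoxide on its own would be far more basic than a carboxylate. H1 should therefore move substantially only once O1 had begun bonding to C3. At the saddle point the forecaster expected O1-C3 to be well formed but still long. It reasoned that bonding to C3 would acidify the hydroxyl group. The proton should then be shared between the oxygens and nearer O7.

Now the calculation. Both energies and geometries rest on OrbMol v2 (a neural network potential). The potential approximates ωB97M-V with def2-TZVPD. A small network taught on like steps at the potential's target DFT level corrected the electronic energies. Energies are gas-phase electronic energy, measured from the path's first minimum; at the start of the path the molecules form a single complex. For the whole step the calculation finds an energy of reaction of -24.1 kcal/mol from the first minimum to the last, the products staying together as one complex. The climb is an activation barrier of 5.4 kcal/mol, and the blind guess of 13.0 kcal/mol for the barrier ended up 7.6 kcal/mol too high. The start is one located arrangement of the partners, in one conformer, which need not be the lowest.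

Next, the bonds that break. The Wiberg bond orders were computed with GFN2-xTB. On the acetyl side the optimised structures have C3-N8 at 1.46 Å at the path's reactant end and C3-N8 measuring 1.50 Å at the saddle. The saddle point carries C3-N8 with a bond order of 0.85. At the hydroxyl group the two pictures give an O1-H1 separation of 1.00 Å at the start of the path and O1-H1 measuring 1.22 Å at the saddle point. Beside it stands O1-H1 with a bond order of 0.38.

Then the bonds that form. The saddle point has O1-C3 with a bond order of 0.31 and H1-O7 with a bond order of 0.45. The product has O1-C3 at 1.35 Å at the product end. The saddle point geometry shows an O1-C3 distance of 1.99 Å in the transition state. The guess of 1.75 Å for O1-C3 came out 0.24 Å too short. On the proton's new partner, the product has H1-O7 measuring 0.99 Å at the end of the path. The saddle point geometry shows H1-O7 of length 1.19 Å at the transition state, and the guess of 1.20 Å for H1-O7 turned out 0.01 Å too long. The electronic energies contain no zero-point energy, and a hydrogen moves in this step. Not drawn is a hydrogen bond at the end, from the former H1 to N8. At the end of this path the imidazole has left the carbon; a shallow tetrahedral adduct on the way is not ruled out at the reference level.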